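The bonds to be made in `C1CC1[N+:3](=[CH2:5])[O-:4].C[CH:1]=[S:6]>>C[C@@H:1]1[O:4][N:3](C2CC2)[CH2:5][S:6]1` are C5-S6 and O4-C1. In the same step, C5-N3 drops to a single bond, and S6-C1 drops to a single bond. As drawn, from left to right, this step is a 1,3-dipolar cycloaddition of a nitrone to a thiocarbonyl group.

The nitrone `[CH2:5]=[N+:3]([O-:4])C1CC1` brings three reacting atoms in a row: C5, N3 and O4. C5 is a methylene end, carrying two hydrogens and doubly bonded to N3. N3 bears the formal positive charge, and O4, singly bonded to N3, bears the formal negative charge. N3 also carries a cyclopropyl group, attached through one carbon of its three-membered ring, so the ring stands directly on the central atom of the reacting row and on neither of the two atoms that gain a new partner. The thiocarbonyl partner `C[CH:1]=[S:6]` brings two reacting atoms, C1 and S6, joined by a double bond. C1 carries one hydrogen and a methyl group, and S6 is terminal, with no other substituent.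

The new bonds join the ends of these two units: C5, the carbon end of the nitrone, goes to sulfur, and O4, its oxygen end, goes to the thiocarbonyl carbon. No atom leaves, and the product `C[C@@H:1]1[O:4][N:3](C2CC2)[CH2:5][S:6]1` holds every heavy atom of both reactants, with both formal charges gone. Its new ring has five members, running from C1 through O4, N3, C5 and S6 and back to C1. In this ring, C1 stands between oxygen and sulfur and keeps its methyl group and its hydrogen; it is drawn as a stereocentre of defined configuration. C5 stands between nitrogen and sulfur and keeps its two hydrogens. N3 now has three single bonds, to O4, to C5 and to the cyclopropyl group, which passes through the step as drawn, its ring intact. At the saddle point, the reacting atoms form a ring of five atoms, and the transition state is endo.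

Counted from the complex of the two partners, the energies are electronic, at B3LYP-D3(BJ)/def2-SVP in the gas phase; how far a bond has come is measured by the share made of its change in Wiberg bond order from end to end of the path. 1.8 kcal/mol is the barrier, -18.3 kcal/mol the reaction energy. The saddle point in numbers: C5-S6 2.61 Å (bond order 0.28) and O4-C1 1.99 Å (bond order 0.39). The 32 steps of its class, computed alike, have a median of 34% for how far the two forming bonds have come at the saddle point, and eight of ten lie between 28% and 39%; here it is 30% on the mean: this step lies inside that span. Cut in two at their median reaction energy, -15.2 kcal/mol, these steps part so: the more downhill half has its saddle points at a median of 32%, the other half at 37%: in this class the bonds have come less far at the saddle points of the more downhill steps; this step is of the more downhill half. Over 154 classes computed alike the classes' saddle points lie at a median of 26% in the most downhill third of the classes, by their median reaction energies (-108.0 kcal/mol to -35.0 kcal/mol), of 39% in the middle third and of 51% in the third at the uphill end (-10.0 kcal/mol to +38.3 kcal/mol); this step's class, at -15.2 kcal/mol, stands in the middle third; for related steps textbooks know this direction, the more downhill the earlier the saddle point, as the Hammond postulate. A next step of this step's class has 6 points to allow for around the class's median: eight of ten or more of its steps keep within that; less far the more downhill that next step is.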